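What the forecaster saw was a drawing, `[H]/N=C(\N)[N:1]([C:8](C)=O)[CH:6]=[CH2:9]>>[H]/N=C(N)/[N:1]=[CH:6]/[CH2:9][C:8](C)=O`. What it did not see was any energy, length or charge. A careful reader starts from the same position and asks what the drawing alone settles. On the left, N1 carries three groups: an acetyl group through C8, a vinyl group through C6, and a carbon that bears an imino group and an amino group. On the right, N1 is doubly bonded to C6, C6 is joined to C9, and C9 is joined to C8, which keeps its methyl group and its oxygen. The acetyl group has moved from N1 to C9. Thus C9-C8 forms, C8-N1 breaks, C6-N1 rises to a double bond and C9-C6 drops to a single bond. At the transition state the reacting atoms N1, C6, C9 and C8 form a ring of four atoms.

What must be known beyond that? Three things: how high the saddle point stands, how long the two changing bonds are there, and where it lies on the path.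

The forecaster reasoned that a ring of four atoms would be costly to reach. It reasoned that C8 would accept electron density from C9, and that the lone pair on N1 would push toward C6. The forecaster argued that the amidine nitrogens would donate into N1 and so weaken C8-N1, but it mistook the direction of donation: the amidine group draws on the lone pair of N1. The forecaster judged that the amide stabilisation of the reactant would be lost along the way. It concluded that the help would be partial, and it guessed a figure for the barrier. The forecaster pictured C8-N1 stretched beyond a normal amide bond and still unbroken at the saddle point. It expected C9-C8 to be still long there since C9 would only be beginning to lose its alkene character. It guessed a length for each. The forecaster reasoned that the two sides would be close to balanced in energy, and it concluded that the saddle point would sit near the middle of the path.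

So how high is the saddle point? A convention comes first: barriers are counted from the minimum at the reactant end of the path; unless something else is named they are given in electronic energy, in the gas phase, at B3LYP-D3(BJ)/def2-SVP. With the structures kept as they are, one answer is a barrier in electronic energy above the minimum at the reactant end of the path at M06-2X/def2-TZVP//B3LYP-D3(BJ)/def2-SVP in the gas phase that comes to 49.0 kcal/mol. Does the figure hang on the method? A second method brings a barrier in electronic energy above the minimum at the reactant end of the path at ωB97M-V/def2-TZVP//B3LYP-D3(BJ)/def2-SVP in the gas phase that comes to 47.7 kcal/mol. The figure to judge by is a barrier in electronic energy above the minimum at the reactant end of the path at B3LYP-D3(BJ)/def2-SVP in the gas phase that comes to 48.2 kcal/mol. The blind forecast of 42.0 kcal/mol for the barrier in electronic energy above the minimum at the reactant end of the path at B3LYP-D3(BJ)/def2-SVP in the gas phase came out 6.2 kcal/mol too low. The other end of the path needs its number too, and the step carries a 7.5 kcal/mol reaction energy in electronic energy between the minima at the two ends of the path at B3LYP-D3(BJ)/def2-SVP in the gas phase. At this level the step is more uphill than the near balance that the forecaster expected.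

Next, how stretched is the bond that leaves? The calculation starts from C8-N1 at 1.39 Å at the reactant end of the path and reaches C8-N1 at 1.59 Å at the transition state. The forecast of 1.95 Å for C8-N1 came out 0.36 Å too long. The bond being made is the second question. The finished product has C9-C8 at 1.53 Å at the product end of the path, and the optimised saddle point has C9-C8 at 1.89 Å at the transition state. The forecast of 2.15 Å for C9-C8 came out 0.26 Å too long.

How much bonding is there at the saddle point? Here a definition is needed: by bond order is meant the Wiberg bond order in the IAO basis, by charge the IAO charge. The bonds being made and broken show a C9-C8 bond order of 0.57 at the transition state and a C8-N1 bond order of 0.74. The other two bonds of the ring show a C6-N1 bond order of 1.57 and a C9-C6 bond order of 1.23.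

And what happens to the charges? Each atom has to be read at both points. For C8 the computed values are a charge of 0.43 e on C8 at the reactant end of the path and then a charge of 0.39 e on C8 at the transition state. N1 shows a charge of -0.17 e on N1 at the reactant end of the path and then a charge of -0.11 e on N1 at the transition state. At C9 the pair is a charge of -0.31 e on C9 at the reactant end of the path and then a charge of -0.40 e on C9 at the transition state.

Where on the path does the saddle point lie? C9-C8 stands at 59% of its change in bond order, and C8-N1 stands at 36% of its change in bond order. On average the two forming and breaking bonds stand at 48% of their change in bond order. The blind forecast that the transition state would be central holds: this is a central transition state.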